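The bonds at stake are these, in `C/[CH:9]=[CH:2]/CO.Clc1ccc([C:4](=[O:6])[O:7][OH:5])cc1>>C[C@@H:9]1[C@@H:2](CO)[O:5]1.Clc1ccc([C:4]([OH:6])=[O:7])cc1`: C9-O5, C2-O5 and H5-O6 form, and O5-H5 and O5-O7 break. O5 parts from O7 and from H5 and ends bonded to both C9 and C2. H5 moves to O6. C9-C2 drops to a single bond. O7-C4 rises to a double bond, and C4-O6 drops to a single bond. The product `C[C@H]1O[C@@H]1CO` carries a three-membered ring, and its partner `O=C(O)c1ccc(Cl)cc1` is the acid left behind.

As drawn, from left to right, this step is an epoxidation of an alkene by a peracid (the Prilezhaev reaction).

Before anyone quotes a height for this step, what has to be known? Does one saddle point carry one barrier, or several? Which kind of energy is meant, and counted from where?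

A number means nothing until those terms are fixed: what follows is electronic energy at ωB97M-V/def2-TZVP on geometries from B3LYP-D3(BJ)/def2-SVP in the gas phase wherever nothing else is named, with each barrier counted from the separated molecules. On those terms the saddle point stands at a 17.7 kcal/mol barrier in electronic energy above the separated molecules at ωB97M-V/def2-TZVP//B3LYP-D3(BJ)/def2-SVP in the gas phase.

A sceptic takes that figure as a starting point and asks what each further term does to it. What does zero-point energy do? With it included, the saddle point stands at a 17.7 kcal/mol barrier in electronic energy with zero-point energy above the separated molecules at ωB97M-V/def2-TZVP//B3LYP-D3(BJ)/def2-SVP in the gas phase. As a shift, going from electronic energy to electronic energy with zero-point energy at B3LYP-D3(BJ)/def2-SVP in the gas phase moves the barrier, counted from the separated molecules, by 0.0 kcal/mol, which counts as about the same.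

Does enthalpy move the figure? The calculation places the saddle point at a 17.6 kcal/mol barrier in enthalpy above the separated molecules at ωB97M-V/def2-TZVP//B3LYP-D3(BJ)/def2-SVP in the gas phase. Seen as a shift, going from electronic energy to enthalpy at B3LYP-D3(BJ)/def2-SVP in the gas phase moves the barrier, counted from the separated molecules, by 0.1 kcal/mol, which counts as about the same.

The next question needs a definition. The activation quantity that comes next is the difference between the saddle point and the starting molecules at a stated temperature and standard state, the one that transition-state theory places in the exponent of a rate constant.

What does this step show on that scale? The harmonic treatment brings a 29.1 kcal/mol barrier in free energy (harmonic, 1 atm) above the separated molecules at ωB97M-V/def2-TZVP//B3LYP-D3(BJ)/def2-SVP in the gas phase. Seen as a shift, going from electronic energy to free energy (harmonic, 1 atm) at B3LYP-D3(BJ)/def2-SVP in the gas phase raises the barrier, counted from the separated molecules, by 11.4 kcal/mol.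

That figure rests on a treatment of the low modes, and what happens when that treatment is replaced? Low modes after Grimme bring a 30.7 kcal/mol barrier in free energy (low modes after Grimme, 1 atm) above the separated molecules at ωB97M-V/def2-TZVP//B3LYP-D3(BJ)/def2-SVP in the gas phase. In the same terms, going from electronic energy to free energy (low modes after Grimme, 1 atm) at B3LYP-D3(BJ)/def2-SVP in the gas phase raises the barrier, counted from the separated molecules, by 13.0 kcal/mol.

One question remains open: which standard state is meant? Back with the harmonic treatment and a change of standard state, the calculation arrives at a 27.2 kcal/mol barrier in free energy (harmonic, 1 M) above the separated molecules at ωB97M-V/def2-TZVP//B3LYP-D3(BJ)/def2-SVP in the gas phase. As a shift, going from electronic energy to free energy (harmonic, 1 M) at B3LYP-D3(BJ)/def2-SVP in the gas phase raises the barrier, counted from the separated molecules, by 9.5 kcal/mol. With the Grimme treatment at that same standard state, the saddle point stands at a 28.9 kcal/mol barrier in free energy (low modes after Grimme, 1 M) above the separated molecules at ωB97M-V/def2-TZVP//B3LYP-D3(BJ)/def2-SVP in the gas phase. The shift reads the same way: going from electronic energy to free energy (low modes after Grimme, 1 M) at B3LYP-D3(BJ)/def2-SVP in the gas phase raises the barrier, counted from the separated molecules, by 11.2 kcal/mol.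

Where does the step lead once the saddle point is passed?

The path ends with a -63.2 kcal/mol reaction energy in electronic energy between the minima at the two ends of the path at B3LYP-D3(BJ)/def2-SVP in the gas phase.

The same path shows a -62.6 kcal/mol reaction energy in electronic energy between the minima at the two ends of the path at ωB97M-V/def2-TZVP//B3LYP-D3(BJ)/def2-SVP in the gas phase.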